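Start at the reactant end of the path, where every bond is still as drawn on the left. One partner is nitrous oxide, `[N-:3]=[N+:9]=[O:4]`: a chain of three atoms, N3, N9 and O4, with the formal minus charge on N3 and the formal plus charge on N9. The other is `COC(C[C:8]#[CH:1])OC`, a terminal alkyne whose triple bond runs between C8 and C1. C1 carries the hydrogen, and C8 carries a methylene group joined to a carbon with two methoxy groups. That acetal end stays out of the bonds drawn as changing.

The whole change is `[N-:3]=[N+:9]=[O:4].COC(C[C:8]#[CH:1])OC>>COC(C[c:8]1[o:4][n:9][n:3][cH:1]1)OC`. The step drawn here, read from left to right, is a 1,3-dipolar cycloaddition of nitrous oxide to an alkyne.

Two bonds form in it: O4-C8 and N3-C1. The ring of the product has five atoms. Reading round it, O4 sits between C8 and N9, and N3 sits between N9 and C1. The methylene group and its acetal stay on C8, and the hydrogen stays on C1.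

That much comes from the drawing alone. The energies and the bond changes along the way need the calculation, and two conventions come with them. For all that comes, here the level is B3LYP-D3(BJ)/def2-SVP in the gas phase, energies are told in electronic energy and a barrier is measured from the complex of the two partners, save where something else is named. By bond order is meant the Wiberg bond order in the IAO basis. The path has a single stage.

On the alkyne the atoms to watch are C8 and C1, and on the other partner O4 and N3. Take the gaps from O4 to C8 and from N3 to C1: 25% into the stretch of the path in which the bonds change, the electronic energy at B3LYP-D3(BJ)/def2-SVP in the gas phase stands at 25.8 kcal/mol above the complex of the two partners; O4-C8 is 2.24 Å long (bond order 0.20), N3-C1 is 2.09 Å long (0.29).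

Where does the transition state lie on that stretch? The transition state comes at 32% of the stretch of the path in which the bonds change.

How high is it? The calculation gives a barrier that comes to 26.4 kcal/mol in electronic energy above the complex of the two partners at B3LYP-D3(BJ)/def2-SVP in the gas phase. Beside it stands a barrier that comes to 30.8 kcal/mol in electronic energy above the complex of the two partners at ωB97M-V/def2-TZVP//B3LYP-D3(BJ)/def2-SVP in the gas phase.

Does that transition state count as early or late? Early or late is judged here by the bond orders: on average the two forming bonds have come 26% of their way at the transition state (early under 40%, late over 60%), which makes it early; the place on the way, in per cent of the stretch, is a second measure.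

And what do O4, C8, N3 and C1 look like on the far side of the top? 74% into the stretch of the path in which the bonds change, the electronic energy at B3LYP-D3(BJ)/def2-SVP in the gas phase stands at 5.2 kcal/mol below the complex of the two partners; O4-C8 is 1.76 Å long (bond order 0.78), N3-C1 is 1.53 Å long (1.02).

At 74% of that stretch the path is not yet at its end: the energy there lies 38.1 kcal/mol above the minimum at the product end of the path. The step carries a -43.3 kcal/mol reaction energy in electronic energy between the minima at the two ends of the path at B3LYP-D3(BJ)/def2-SVP in the gas phase.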